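`[H]/N=[CH:6]\[C:4](=[O:9])[NH2:3]`

N3-C6 to make, C4-C6 and C4-N3 to break: those are the bonds to find in `[H]/N=[CH:6]\[C:4](=[O:9])[NH2:3]>>[O+:9]#[C-:4].[H]/N=[CH:6]\[NH2:3]`. The bonds that change in this step: a carbon-nitrogen bond forms, a carbon-carbon bond breaks, a carbon-nitrogen bond breaks and a carbon-oxygen double bond becomes a triple bond; the members of its class, steps that start from one molecule, drawn from a public data set and recomputed here, share this pattern. Of a structure only the changing bonds, and which of them have an atom in common, decide on membership; 10 non-hydrogen atoms is the largest member's size.

The starting material is a small primary amide that also carries an imine. C4 is the carbonyl carbon: it holds O9 by a double bond, the amino nitrogen N3 and C6, and it bears no hydrogen. C6 is the imine carbon: it bears one hydrogen and a double bond to a nitrogen with no label, and that nitrogen has a hydrogen of its own. N3 bears two hydrogens. C4 stands between N3 and C6 in the drawing, and the step takes it out of that place. At the saddle point N3, C4 and C6 form a ring of three atoms, with O9 outside it. Two molecules come out of the step. One is carbon monoxide: C4 now bears O9 alone, by a triple bond, drawn with a negative charge on C4 and a positive charge on O9. The other is formamidine, in which the new N3-C6 bond gives C6 an amino group beside its imine nitrogen.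

In this class one molecule passes through the saddle point; level, geometries and harmonic frequencies: B3LYP-D3(BJ)/def2-SVP, gas phase; both barriers count from the minimum at the reactant end of the path. No vibration is ever at rest; what all of them keep at absolute zero is the zero-point energy, and its change enters the barrier. For this step the calculation gives 85.0 kcal/mol in electronic energy and 81.6 kcal/mol with zero-point energy: its correction is -3.4 kcal/mol. 61 of this class's steps give a median correction of -3.0 kcal/mol; their middle four fifths span -3.6 kcal/mol to -2.3 kcal/mol; the step told here lies inside that range. For a further step of the class: its electronic barrier less 3.0 kcal/mol, margin 0.7 kcal/mol: enough in at least four of five counted steps. Here: 85.0 kcal/mol less 3.0 kcal/mol leaves 82.0 kcal/mol, against 81.6 kcal/mol computed: 0.4 kcal/mol apart, inside the margin.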